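How high is the barrier of this step, and which of its numbers do I quote? Let us read the structures before any number. The step as drawn is `C[C:3](CC(F)F)([CH3:7])[N+:5](C)(C)[O-:2]>>C[C:3](CC(F)F)=[CH2:7].C[N:5](C)[OH:2]`. C3 carries a methyl group, the difluoroethyl chain, the methyl carbon C7 and the nitrogen N5. N5 bears a formal positive charge, two methyl groups and the oxygen O2, which bears a formal negative charge. H7 is one of the hydrogens on C7, and C7 is bonded to C3. As drawn, H7-O2 forms, H7-C7 breaks and C3-N5 breaks, and C7-C3 rises to a double bond.

As drawn, from left to right, this step is a Cope elimination.

From these structures one would expect O2 to take H7 from C7 through a cyclic syn transition state. The forecaster reasoned that the loss of nitrogen from the quaternary carbon C3 would ease the barrier. It thought that the difluoroethyl chain would take no part in the step. One would expect the new bonds to repay the broken ones. The forecaster argued that discharging the charged nitrogen-oxygen pair into a neutral hydroxylamine would stabilise the products. It concluded that the step should release energy overall.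

So how high is the climb? Here the level is ωB97M-V/def2-TZVP//B3LYP-D3(BJ)/def2-SVP in the gas phase, energies are told in electronic energy and a barrier is measured from the reactant at its lowest located minimum, save where something else is named. The calculation gives a barrier that comes to 26.8 kcal/mol in electronic energy above the reactant at its lowest located minimum at ωB97M-V/def2-TZVP//B3LYP-D3(BJ)/def2-SVP in the gas phase. The blind forecast of 25.0 kcal/mol for the barrier in electronic energy above the reactant at its lowest located minimum at ωB97M-V/def2-TZVP//B3LYP-D3(BJ)/def2-SVP in the gas phase turned out 1.8 kcal/mol too low, which counts as a hit.

That bare electronic value is only the start, so let us go through the other kinds of energy in turn. Next comes a barrier that comes to 23.0 kcal/mol in electronic energy with zero-point energy above the reactant at its lowest located minimum at ωB97M-V/def2-TZVP//B3LYP-D3(BJ)/def2-SVP in the gas phase. Beside it stands a barrier that comes to 23.0 kcal/mol in enthalpy above the reactant at its lowest located minimum at ωB97M-V/def2-TZVP//B3LYP-D3(BJ)/def2-SVP in the gas phase.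

The free energy of activation is the difference in Gibbs free energy between the transition state and the reactant, the quantity that enters the rate. For this saddle point the computed value is a barrier that comes to 22.4 kcal/mol in free energy (harmonic, 1 atm) above the reactant at its lowest located minimum at ωB97M-V/def2-TZVP//B3LYP-D3(BJ)/def2-SVP in the gas phase. A different treatment of the low modes gives a barrier that comes to 22.6 kcal/mol in free energy (low modes after Grimme, 1 atm) above the reactant at its lowest located minimum at ωB97M-V/def2-TZVP//B3LYP-D3(BJ)/def2-SVP in the gas phase. The standard state is the remaining choice, with a barrier that comes to 22.4 kcal/mol in free energy (harmonic, 1 M) above the reactant at its lowest located minimum at ωB97M-V/def2-TZVP//B3LYP-D3(BJ)/def2-SVP in the gas phase and a barrier that comes to 22.6 kcal/mol in free energy (low modes after Grimme, 1 M) above the reactant at its lowest located minimum at ωB97M-V/def2-TZVP//B3LYP-D3(BJ)/def2-SVP in the gas phase.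

Now, where does the step lead? The path ends with a reaction energy of -1.9 kcal/mol in electronic energy between the minima at the two ends of the path at ωB97M-V/def2-TZVP//B3LYP-D3(BJ)/def2-SVP in the gas phase. The geometry level gives a reaction energy of -4.0 kcal/mol in electronic energy between the minima at the two ends of the path at B3LYP-D3(BJ)/def2-SVP in the gas phase. The products show a reaction energy of 4.4 kcal/mol in electronic energy between the separate, relaxed molecules of the two sides at ωB97M-V/def2-TZVP//B3LYP-D3(BJ)/def2-SVP in the gas phase. The blind forecast of -12.0 kcal/mol for the reaction energy in electronic energy between the separate, relaxed molecules of the two sides at ωB97M-V/def2-TZVP//B3LYP-D3(BJ)/def2-SVP in the gas phase turned out 16.4 kcal/mol too low.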